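How high a barrier stands in front of this ring closure? The step as drawn is `c1(c(OC)cccc1OC)C(OCc1[c:1]c(OC[CH:2]=[CH2:7])ccc1O[C@@H]1O[C@H](CO)[C@@H](O)[C@H](O)[C@H]1O)=O>>C(c1c(O[C@H]2[C@@H]([C@@H](O)[C@@H]([C@H](O2)CO)O)O)ccc2OC[C@H:2]([c:1]12)[CH2:7])OC(=O)c1c(OC)cccc1OC`. The reaction is a five-membered ring closure by an aryl radical onto an allyl group.

Begin with the structures. C1 carries the unpaired electron on the benzene ring. It stands between the ring carbon that bears the allyl ether oxygen and the ring carbon that bears the methylene of the ester group. A sugar is bound through oxygen to the next ring carbon beyond that methylene. C2 is the inner alkene carbon of the allyl group, and C7 is its terminal methylene. One bond forms, C2-C1. No bond breaks as drawn. C7-C2 becomes a single bond, and the drawn product carries its unpaired electron on C7. The new ring in the product holds five atoms, one of them the ether oxygen.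

What has to be known about the geometry? How long is the double bond in the reactant? The optimised structure shows a C7-C2 separation of 1.32 Å at the path's reactant end. And how close do the two carbons of the new bond stand at the saddle point? The calculation yields C2-C1 measuring 2.37 Å in the transition structure, with a C7-C2 length of 1.34 Å in the transition state. What do these two bonds look like in the product? There the structure has C2-C1 at 1.52 Å at the end of the path, with C7-C2 at 1.48 Å at the product end of the path.

Only now can energies be asked for. OrbMol v2 (a neural network potential) gave both energies and geometries. For the numbers that come next, the zero is the minimum on the reactant side, with gas-phase electronic energy. How high is the climb? The ring closure has a barrier that comes to 1.5 kcal/mol. And where does the step finish? The computed answer is a reaction energy that comes to -34.8 kcal/mol between the minima at either end. The barrier is that of a single initial conformer. The potential was built to copy ωB97M-V in def2-TZVPD.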